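Start with the ring of five reacting atoms at the saddle point of this step, `CC(=O)[C:5](C)=[N+:8]=[N-:7].C/[N:1]=[CH:9]/CCC#N>>CC(=O)[C@@:5]1(C)[N:8]=[N:7][N:1](C)[C@H:9]1CCC#N`: C5, N8, N7, N1 and C9. The step drawn here, read from left to right, is a 1,3-dipolar cycloaddition of a diazo compound to an imine.

Read the left side with me. In the diazo compound, C5 carries a methyl group and an acetyl group, and it is joined to N8, with N7 at the end of the nitrogen chain. In the imine, N1 carries a methyl group and is double-bonded to C9, and C9 carries a chain that ends in a cyano group. What has to change? Two bonds form, C5-C9 and N7-N1, and they close the ring you see drawn on the right, which holds five atoms. C5-N8 drops to a single bond. C9-N1 drops to a single bond.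

How high is the barrier to all this, and how much does the number depend on the level? The saddle point and the minima on both sides were optimised at B3LYP-D3(BJ)/def2-SVP, the geometry's own level. Every other level you meet here is a single point on those geometries. Two of them are open to us, PBE0-D3(BJ)/def2-SVP and ωB97X-D/6-311+G(d,p). What does each do to the barrier, in which direction, and by how many kilocalories? Here the level is B3LYP-D3(BJ)/def2-SVP in the gas phase, energies are told in electronic energy and a barrier is measured from the separated molecules, save where something else is named.

Take the first of the two single points. In electronic energy in the gas phase, the change from B3LYP-D3(BJ)/def2-SVP to PBE0-D3(BJ)/def2-SVP//B3LYP-D3(BJ)/def2-SVP moves the barrier, counted from the separated molecules, by 0.8 kcal/mol: the two values count as about the same. Now the level that differs in functional and in basis set. In electronic energy in the gas phase, the change from B3LYP-D3(BJ)/def2-SVP to ωB97X-D/6-311+G(d,p)//B3LYP-D3(BJ)/def2-SVP raises the barrier, counted from the separated molecules, by 2.0 kcal/mol.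

With the shifts in hand, what are the barriers themselves? For the saddle point as optimised, the calculation gives a barrier of 20.7 kcal/mol at B3LYP-D3(BJ)/def2-SVP in the gas phase, in electronic energy, above the separated molecules. The first single point yields a barrier of 19.9 kcal/mol at PBE0-D3(BJ)/def2-SVP//B3LYP-D3(BJ)/def2-SVP in the gas phase, in electronic energy, above the separated molecules. The second brings a barrier of 22.7 kcal/mol at ωB97X-D/6-311+G(d,p)//B3LYP-D3(BJ)/def2-SVP in the gas phase, in electronic energy, above the separated molecules.

And what of the ring on the right, counted against the two molecules you started from? Keep the same order of levels. The optimised structures give a -18.6 kcal/mol reaction energy at B3LYP-D3(BJ)/def2-SVP in the gas phase, in electronic energy, between the separate, relaxed molecules of the two sides. Next comes a -26.7 kcal/mol reaction energy at PBE0-D3(BJ)/def2-SVP//B3LYP-D3(BJ)/def2-SVP in the gas phase, in electronic energy, between the separate, relaxed molecules of the two sides. The third level yields a -23.5 kcal/mol reaction energy at ωB97X-D/6-311+G(d,p)//B3LYP-D3(BJ)/def2-SVP in the gas phase, in electronic energy, between the separate, relaxed molecules of the two sides.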